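In the reaction `COC[C:2]#[N+:5][CH2-:8].CN(C)[C:4]#[N:1]>>COC[C:2]1=[N:5][CH2:8][N:1]=[C:4]1N(C)C`, C2 of the first reactant carries a methoxymethyl group and is triply bonded to N5, which bears a formal positive charge. N5 is also bonded to C8, a methylene end with a formal negative charge and no further substituent. In the second reactant, C4 carries a dimethylamino group and is triply bonded to N1, a terminal nitrogen. Two bonds must form, C2-C4 and C8-N1, so the atoms C2, N5, C8, N1 and C4 close into a ring. The product `COC[C:2]1=[N:5][CH2:8][N:1]=[C:4]1N(C)C` holds a five-membered ring. In that drawing C4-N1 and C2-N5 are double bonds, the formal charges are gone, the dimethylamino group remains on C4 and the methoxymethyl group remains on C2. The step drawn here, read from left to right, is a 1,3-dipolar cycloaddition of a nitrile ylide to a cyano group.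

The saddle point of this step and the minima on both sides were optimised at B3LYP-D3(BJ)/def2-SVP in the gas phase, and the other two levels are single points on those geometries. How high is the barrier that separates the two molecules from the ring? What energy lies between the two sides of the reaction? How far do these numbers differ from level to level? Here the level is B3LYP-D3(BJ)/def2-SVP in the gas phase, energies are told in electronic energy and a barrier is measured from the separated molecules, save where something else is named.

For the cycloaddition, the calculation gives a barrier of 5.4 kcal/mol in electronic energy above the separated molecules at B3LYP-D3(BJ)/def2-SVP in the gas phase. The first single point brings a barrier of 7.1 kcal/mol in electronic energy above the separated molecules at PBE0-D3(BJ)/def2-TZVP//B3LYP-D3(BJ)/def2-SVP in the gas phase. The second single point, on the same set of structures, brings a barrier of 7.6 kcal/mol in electronic energy above the separated molecules at ωB97X-D/def2-SVP//B3LYP-D3(BJ)/def2-SVP in the gas phase.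

The next question concerns the two ends of the step, the separate reactants and the finished ring. Here the optimisation level yields a -69.4 kcal/mol reaction energy in electronic energy between the separate, relaxed molecules of the two sides at B3LYP-D3(BJ)/def2-SVP in the gas phase. The first single point comes out with a -73.9 kcal/mol reaction energy in electronic energy between the separate, relaxed molecules of the two sides at PBE0-D3(BJ)/def2-TZVP//B3LYP-D3(BJ)/def2-SVP in the gas phase. For the second single point, the corresponding entry is a -76.8 kcal/mol reaction energy in electronic energy between the separate, relaxed molecules of the two sides at ωB97X-D/def2-SVP//B3LYP-D3(BJ)/def2-SVP in the gas phase.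

How far, then, does each single-point barrier stand from the barrier of the optimisation level? With B3LYP-D3(BJ)/def2-SVP as the reference, PBE0-D3(BJ)/def2-TZVP//B3LYP-D3(BJ)/def2-SVP gives a barrier, counted from the separated molecules, that is 1.7 kcal/mol higher, in electronic energy in the gas phase. For the second single point, with B3LYP-D3(BJ)/def2-SVP as the reference, ωB97X-D/def2-SVP//B3LYP-D3(BJ)/def2-SVP gives a barrier, counted from the separated molecules, that is 2.2 kcal/mol higher, in electronic energy in the gas phase.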